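Notes for later: one step, several levels.

Start from the drawing: `FC(F)(F)Oc1ccc([C:1]#[N+:2][S-:9])cc1.Cl[C:8]#[CH:6]>>FC(F)(F)Oc1ccc(-[c:1]2[n:2][s:9][cH:6][c:8]2Cl)cc1`. On the left, C1 carries an aryl ring with a trifluoromethoxy group para to it. C1 is triple-bonded to N2, which holds the formal plus charge, and S9, bound to N2, holds the formal minus charge. The other molecule has just two carbons joined by a triple bond: C8 carries the chlorine and C6 carries the hydrogen. As drawn, the aryl-bearing C1 meets the chlorine-bearing C8, and S9 meets the hydrogen-bearing C6. Two bonds form, C1-C8 and S9-C6. The drawn product is a five-membered ring with nitrogen and sulfur side by side, and the aryl ring and the chlorine stand on neighbouring ring carbons.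

As drawn, from left to right, this step is a 1,3-dipolar cycloaddition of a nitrile sulfide to an alkyne.

The saddle point and the minima on both sides were optimised at B3LYP-D3(BJ)/def2-SVP, and every other level in these notes is a single point on those structures. What does the barrier come to at another level on that same set of structures? How far does each level stand from the number of the geometry's own level? What does the dispersion term contribute there? And what about the energy between the two ends of the step? For what comes next, the level is B3LYP-D3(BJ)/def2-SVP in the gas phase and the energies are given in electronic energy, unless something else is named; a barrier is counted from the separated molecules.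

Shifts go ahead of the barriers themselves in these notes, to keep the distance between levels in view. Begin with the dispersion term alone. At B3LYP-D3(BJ)/def2-SVP, in electronic energy, the D3(BJ) dispersion term lowers the barrier, counted from the separated molecules, by 7.6 kcal/mol. Now the basis set changes and the functional stays. Set against B3LYP-D3(BJ)/def2-SVP, B3LYP-D3(BJ)/def2-TZVP//B3LYP-D3(BJ)/def2-SVP raises the barrier, counted from the separated molecules, by 2.3 kcal/mol, both in electronic energy in the gas phase. Next, a change of functional at that basis set. Set against B3LYP-D3(BJ)/def2-SVP, PBE0-D3(BJ)/def2-TZVP//B3LYP-D3(BJ)/def2-SVP raises the barrier, counted from the separated molecules, by 1.8 kcal/mol, both in electronic energy in the gas phase. One more functional at that same basis set. Set against B3LYP-D3(BJ)/def2-SVP, ωB97X-D/def2-TZVP//B3LYP-D3(BJ)/def2-SVP raises the barrier, counted from the separated molecules, by 6.6 kcal/mol, both in electronic energy in the gas phase.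

Now the barriers themselves, in the same order, with the geometry's own level at the head. Keeping the structures of the saddle point and of the minima on both sides as B3LYP-D3(BJ)/def2-SVP gave them, the barrier in electronic energy above the separated molecules in the gas phase is 8.3 kcal/mol at B3LYP-D3(BJ)/def2-SVP, 15.9 kcal/mol at B3LYP/def2-SVP, 10.5 kcal/mol at B3LYP-D3(BJ)/def2-TZVP, 10.0 kcal/mol at PBE0-D3(BJ)/def2-TZVP and 14.8 kcal/mol at ωB97X-D/def2-TZVP.

That leaves the two ends of the step, reactants on one side and the ring on the other. The calculation has a -84.4 kcal/mol reaction energy in electronic energy between the separate, relaxed molecules of the two sides at B3LYP-D3(BJ)/def2-SVP in the gas phase. Beside it stands a -76.4 kcal/mol reaction energy in electronic energy between the separate, relaxed molecules of the two sides at B3LYP/def2-SVP//B3LYP-D3(BJ)/def2-SVP in the gas phase. The same structures carry a -82.0 kcal/mol reaction energy in electronic energy between the separate, relaxed molecules of the two sides at B3LYP-D3(BJ)/def2-TZVP//B3LYP-D3(BJ)/def2-SVP in the gas phase. Then comes a -93.7 kcal/mol reaction energy in electronic energy between the separate, relaxed molecules of the two sides at PBE0-D3(BJ)/def2-TZVP//B3LYP-D3(BJ)/def2-SVP in the gas phase. The closing figure for these notes is a -88.4 kcal/mol reaction energy in electronic energy between the separate, relaxed molecules of the two sides at ωB97X-D/def2-TZVP//B3LYP-D3(BJ)/def2-SVP in the gas phase.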